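The bonds to be made and broken have to be read from the drawing, so the drawing comes before anything else: `CO/[C:4](=[N:3]\C)[N-:6][N+:7]#[C:2]c1ccc(C#N)cc1>>CO[c:4]1[n:3](C)[c:2](-c2ccc(C#N)cc2)[n:7][n:6]1`. One bond forms, C2-N3, and none breaks. The atoms N3, C4, N6, N7 and C2 lie in one open chain in the reactant. C2 carries the cyanophenyl ring, N3 the methyl group and C4 the methoxy group. The product carries a five-membered ring. Written with localised bonds, N6-C4 rises to a double bond and C4-N3 drops to a single bond, while C2-N7, triple on the left, is double on the right. The step drawn here, read from left to right, is a ring closure of an N-imidoyl nitrile imine to a 4H-1,2,4-triazole.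

What has to be known now? How high is the saddle point between these two structures, and which of several correct numbers is meant by the word barrier? A number of this kind means nothing until its terms are fixed: unless the sentence names something else, read every energy as electronic energy at ωB97M-V/def2-TZVP on geometries from B3LYP-D3(BJ)/def2-SVP in the gas phase and every barrier as measured from the reactant at its lowest located minimum. On those terms the calculation finds a barrier that comes to 4.9 kcal/mol above the reactant at its lowest located minimum, in electronic energy at ωB97M-V/def2-TZVP//B3LYP-D3(BJ)/def2-SVP in the gas phase.

Does that number survive a change in the kind of energy? With zero-point energy included, the step has a barrier that comes to 4.5 kcal/mol above the reactant at its lowest located minimum, in electronic energy with zero-point energy at ωB97M-V/def2-TZVP//B3LYP-D3(BJ)/def2-SVP in the gas phase. The same comparison at the level of the geometries runs like this: going from electronic energy to electronic energy with zero-point energy at B3LYP-D3(BJ)/def2-SVP in the gas phase moves the barrier, counted from the reactant at its lowest located minimum, by 0.4 kcal/mol: the two values count as about the same. What about enthalpy? The step shows a barrier that comes to 4.0 kcal/mol above the reactant at its lowest located minimum, in enthalpy at ωB97M-V/def2-TZVP//B3LYP-D3(BJ)/def2-SVP in the gas phase. Again at the level of the geometries, going from electronic energy to enthalpy at B3LYP-D3(BJ)/def2-SVP in the gas phase moves the barrier, counted from the reactant at its lowest located minimum, by 0.9 kcal/mol: the two values count as about the same.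

The free energy of activation is the difference in Gibbs free energy between the transition state and the reactant, the quantity that enters a rate through transition-state theory. For this step the harmonic treatment yields a barrier that comes to 5.5 kcal/mol above the reactant at its lowest located minimum, in free energy (harmonic, 1 atm) at ωB97M-V/def2-TZVP//B3LYP-D3(BJ)/def2-SVP in the gas phase. At the level of the geometries, going from electronic energy to free energy (harmonic, 1 atm) at B3LYP-D3(BJ)/def2-SVP in the gas phase moves the barrier, counted from the reactant at its lowest located minimum, by 0.6 kcal/mol: the two values count as about the same. Does the handling of the low modes matter? Their treatment after Grimme yields a barrier that comes to 5.2 kcal/mol above the reactant at its lowest located minimum, in free energy (low modes after Grimme, 1 atm) at ωB97M-V/def2-TZVP//B3LYP-D3(BJ)/def2-SVP in the gas phase. And the standard state? The harmonic route now yields a barrier that comes to 5.5 kcal/mol above the reactant at its lowest located minimum, in free energy (harmonic, 1 M) at ωB97M-V/def2-TZVP//B3LYP-D3(BJ)/def2-SVP in the gas phase. The Grimme route yields a barrier that comes to 5.2 kcal/mol above the reactant at its lowest located minimum, in free energy (low modes after Grimme, 1 M) at ωB97M-V/def2-TZVP//B3LYP-D3(BJ)/def2-SVP in the gas phase.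

One question remains open: what happens to the height when the geometries stay and the method changes? The barrier in electronic energy above the reactant at its lowest located minimum in the gas phase, always with the saddle point and the minima on both sides as optimised at B3LYP-D3(BJ)/def2-SVP, comes to 5.4 kcal/mol at B3LYP-D3(BJ)/def2-SVP, 6.0 kcal/mol at B3LYP/6-31G(d), 6.6 kcal/mol at M06-2X/6-311+G(d,p), 5.5 kcal/mol at ωB97X-D/6-311+G(d,p) and 4.9 kcal/mol at ωB97M-V/def2-TZVP. Each of these has to be held against the level of the geometries, one at a time. In the first comparison, from B3LYP-D3(BJ)/def2-SVP to B3LYP/6-31G(d)//B3LYP-D3(BJ)/def2-SVP the barrier, counted from the reactant at its lowest located minimum, moves by 0.6 kcal/mol: the two values count as about the same; both barriers are in electronic energy in the gas phase. In the second, from B3LYP-D3(BJ)/def2-SVP to M06-2X/6-311+G(d,p)//B3LYP-D3(BJ)/def2-SVP the barrier, counted from the reactant at its lowest located minimum, rises by 1.2 kcal/mol; both barriers are in electronic energy in the gas phase. In the third, from B3LYP-D3(BJ)/def2-SVP to ωB97X-D/6-311+G(d,p)//B3LYP-D3(BJ)/def2-SVP the barrier, counted from the reactant at its lowest located minimum, moves by 0.1 kcal/mol: the two values count as about the same; both barriers are in electronic energy in the gas phase.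

Where does the step lead? The path has a -59.6 kcal/mol reaction energy between the minima at the two ends of the path, in electronic energy at ωB97M-V/def2-TZVP//B3LYP-D3(BJ)/def2-SVP in the gas phase. It also has a -51.6 kcal/mol reaction energy between the minima at the two ends of the path, in electronic energy at B3LYP-D3(BJ)/def2-SVP in the gas phase.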